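The case concerns one ring and one aldehyde. In `CO[C:2]1=[CH:6][CH:9]=[CH:7]C1` a methoxy group stands on C2, and the ring double bonds C2-C6 and C9-C7 make up a diene with C2 and C7 as its termini. A single methylene group joins those two termini and closes a five-membered ring. In `FC(F)C[CH:3]=[O:4]` the carbon-oxygen double bond C3-O4 bears a hydrogen and a difluoroethyl chain on C3.

Each end of C3-O4 must bond to one terminus of the diene, and that can happen in two ways. As drawn in `CO[C:2]1=[CH:6][CH:9]=[CH:7]C1.FC(F)C[CH:3]=[O:4]>>CO[C@@:2]12C[C@@H:7]([CH:9]=[CH:6]1)[C@@H:3](CC(F)F)[O:4]2`, the meta pairing forms C7-C3 and C2-O4, which places two oxygens on C2. As drawn in `CO[C:2]1=[CH:6][CH:9]=[CH:7]C1.FC(F)C[CH:3]=[O:4]>>CO[C@:2]12C[C@H:7]([CH:9]=[CH:6]1)[O:4][C@@H:3]2CC(F)F`, the ortho pairing forms C2-C3 and C7-O4. Each pairing comes as an endo and an exo path with the same bonds. On all four paths the reacting atoms form a ring of six atoms at the transition state.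

From the structures, the forecaster reasoned that the methoxy group should push electron density through the diene and make C7 the most nucleophilic carbon. It reasoned that C3 would be the electrophilic end of the aldehyde and O4 the nucleophilic end. The forecaster judged that C7 with C3 and C2 with O4 would be the best electronic match. It argued that the acetal centre forming at C2 should give added stabilisation. The ortho pairing was expected to lack both advantages. On endo against exo, the forecaster reasoned that a saturated chain could offer no attraction, and it expected repulsion with the diene ring in the endo arrangement. The forecaster expected that the barriers would rise from exo meta through endo meta and exo ortho to endo ortho.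

Here the level is ωB97M-V/def2-TZVP//B3LYP-D3(BJ)/def2-SVP in the gas phase, energies are told in electronic energy and a barrier is measured from the separated molecules, save where something else is named. The blind forecast that the barriers would rise in the order the exo meta path, the endo meta path, the exo ortho path and the endo ortho path does not hold: in rising order of the barrier in electronic energy above the separated molecules at ωB97M-V/def2-TZVP//B3LYP-D3(BJ)/def2-SVP in the gas phase: the endo meta path, 11.3 kcal/mol; the exo meta path, 14.2 kcal/mol; the endo ortho path, 20.9 kcal/mol; the exo ortho path, 22.8 kcal/mol.

The four paths span a range of 11.5 kcal/mol between the lowest and the highest value of the barrier in electronic energy above the separated molecules at ωB97M-V/def2-TZVP//B3LYP-D3(BJ)/def2-SVP in the gas phase in the series. Within the meta pair, the endo meta path is favoured over the exo meta path, of the paths computed: the barrier in electronic energy above the separated molecules at ωB97M-V/def2-TZVP//B3LYP-D3(BJ)/def2-SVP in the gas phase of the exo meta path lies 2.9 kcal/mol above that of the endo meta path. For the meta pair, the geometry step itself gives a barrier of 8.4 kcal/mol in electronic energy above the separated molecules at B3LYP-D3(BJ)/def2-SVP in the gas phase on the endo meta path and a barrier of 9.9 kcal/mol in electronic energy above the separated molecules at B3LYP-D3(BJ)/def2-SVP in the gas phase on the exo meta path. For the ortho pair, it gives a barrier of 17.5 kcal/mol in electronic energy above the separated molecules at B3LYP-D3(BJ)/def2-SVP in the gas phase on the endo ortho path and a barrier of 18.6 kcal/mol in electronic energy above the separated molecules at B3LYP-D3(BJ)/def2-SVP in the gas phase on the exo ortho path.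

What, then, sets the transition states apart? By bond order is meant the Wiberg bond order in the IAO basis, by charge the IAO charge, at B3LYP-D3(BJ)/def2-SVP. In the meta pair, the two forming bonds have made 39% of their change in bond order on average at the transition state of the endo meta path, and the transition state of the endo meta path is early. For the other meta path, the two forming bonds have made 40% of their change in bond order on average at the transition state of the exo meta path, and the transition state of the exo meta path is central. In the ortho pair, the two forming bonds have made 45% of their change in bond order on average at the transition state of the endo ortho path, and the transition state of the endo ortho path is central. For the other ortho path, the two forming bonds have made 48% of their change in bond order on average at the transition state of the exo ortho path, and the transition state of the exo ortho path is central.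

How evenly do the forming bonds share the change? In rising order of the synchronicity at the transition state: the exo meta path, 0.57, and the endo meta path, 0.61, about the same; the endo ortho path, 0.85; the exo ortho path, 0.92. And within the meta pair, which of the two forming bonds has moved on? At the transition state of the endo meta path, C2-O4 is less advanced than C7-C3, and at the transition state of the exo meta path, C7-C3 is further along than C2-O4.

The charges at the transition state come next. The methoxy-bearing terminus has 0.33 e on C2 at the transition state of the endo meta path, beside 0.19 e on C2 at the transition state of the endo ortho path. The other terminus has -0.16 e on C7 at the transition state of the endo meta path, beside 0.00 e on C7 at the transition state of the endo ortho path. On the aldehyde oxygen, in rising order of the charge on O4 at the transition state: the exo meta path, -0.56 e, and the endo meta path, -0.54 e, about the same; the endo ortho path, -0.47 e, and the exo ortho path, -0.46 e, about the same.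

Does the charge on O4 go along with the barrier here?

Among the four paths, in every pair that differs in both, the lower barrier in electronic energy above the separated molecules at ωB97M-V/def2-TZVP//B3LYP-D3(BJ)/def2-SVP in the gas phase goes with the more negative charge on O4 at the transition state; in two further pairs the barrier differs though that charge does not.

Now the reaction energies. In rising order of the reaction energy in electronic energy between the separate, relaxed molecules of the two sides at ωB97M-V/def2-TZVP//B3LYP-D3(BJ)/def2-SVP in the gas phase: the endo meta path, -17.1 kcal/mol; the exo meta path, -15.7 kcal/mol; the exo ortho path, -10.9 kcal/mol, and the endo ortho path, -10.4 kcal/mol, about the same.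

Does the reaction energy go along with the barrier here?

Among the four paths, in every pair that differs in both, the lower barrier in electronic energy above the separated molecules at ωB97M-V/def2-TZVP//B3LYP-D3(BJ)/def2-SVP in the gas phase goes with the lower reaction energy between the separate, relaxed molecules of the two sides; in one further pair the barrier differs though the reaction energy does not.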